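The question is which bonds change in `CC(C)(C)[C@@H:6]1[CH2:3][C:1](=O)[CH2:4]1>>CC(C)(C)[CH:6]=[CH2:4].O=[C:1]=[CH2:3]` and how high the barrier of that step stands.

C3-C6 breaks and C4-C1 breaks, while C3-C1 rises to a double bond and C6-C4 rises to a double bond. Each pair of atoms that gains a double bond is already joined by a single bond in the reactant, so two bonds are broken and no bond appears between atoms that were apart.

The reactant `CC(C)(C)[CH:6]1[CH2:3][C:1](=O)[CH2:4]1` is a cyclobutanone, a ring of four carbons with one carbonyl group. C1 is the carbonyl carbon, and its ring neighbours C3 and C4 are methylene carbons. C6 lies across the ring from C1, is bonded to C3 and C4, and bears one hydrogen and the tert-butyl group. The two bonds that break share no atom, so they are opposite sides of the ring, and cutting them divides the ring into two pairs of atoms: C1 with C3, and C6 with C4. C1 keeps its oxygen and, with C3, becomes the ketene `[CH2:3]=[C:1]=O`, in which C1 carries two double bonds. C6 keeps its tert-butyl group and, with C4, becomes the alkene `[CH2:4]=[CH:6]C(C)(C)C`, with C4 as its methylene end. The count of carbon-carbon bonds stays level: two are lost from the ring and two are gained in the double bonds. Every hydrogen stays on its carbon, and all three molecules are neutral. The two methylene carbons are alike in the drawn molecule, so cutting the other pair of opposite ring bonds gives the same two products.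

All four changes belong to one step, with one saddle point between the cyclobutanone and the pair of products. How high does that saddle point stand?

No structure was relaxed in a solvent: each number there rests on single points at the gas-phase geometries and is set against the gas phase; energies are electronic, at B3LYP-D3(BJ)/def2-SVP, the barrier counted from the minimum at the reactant end of the path; 0.5 kcal/mol or less counts as about the same. The calculation gives this step a barrier of 50.4 kcal/mol in the gas phase. In acetonitrile the conductor-like model lowers the barrier by 3.1 kcal/mol and SMD lowers it by 2.3 kcal/mol. The oxygen on C1 takes part in none of the four bond changes. In toluene the conductor-like model lowers the barrier by 1.6 kcal/mol and SMD lowers it by 0.5 kcal/mol: the second counts as about the same as in the gas phase. Of the two solvents in the conductor-like model, acetonitrile gives the lower barrier, by 1.5 kcal/mol. The tert-butyl group stays bonded to C6 throughout the step. By charge is meant the IAO charge. The labelled atoms are C1, C3, C4 and C6, the ring carbons of `CC(C)(C)[CH:6]1[CH2:3][C:1](=O)[CH2:4]1`: C3-C6 breaks, C4-C1 breaks, C3-C1 rises to a double bond and C6-C4 rises to a double bond. At the transition state the labelled atoms bear about as much charge, signs aside, as at the reactant end of the path. Of every 100 steps computed alike whose labelled atoms bear about as much charge, signs aside, at the transition state, acetonitrile in the conductor-like model lowers the barrier in 54, leaves it about the same in 33 and raises it in 13: this step is one of the 54 with the lower barrier; in SMD acetonitrile lowers this step's barrier.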